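The question is which bonds change between the labelled atoms in `O=[S:1]1(=O)[CH2:7][C:6](Cl)=[C:8](C2CCC2)[CH2:9]1>>O=[S:1]=O.Cl[C:6](=[CH2:7])[C:8](C1CCC1)=[CH2:9]`, and what correction the barrier of this step carries.

The bonds C7-S1 and C9-S1 have to break, and no pair of atoms that is unbonded in the reactant becomes bonded. As drawn, from left to right, this step is a cheletropic loss of sulfur dioxide from a 3-sulfolene to a diene.

The reactant `O=[S:1]1(=O)[CH2:7][C:6](Cl)=[C:8](C2CCC2)[CH2:9]1` is a five-membered ring of S1, C7, C6, C8 and C9. S1 is the one heteroatom of that ring. It is bonded to four atoms: two oxygen atoms, each drawn with a double bond to sulfur, and the two methylene carbons C7 and C9, one on each side. C6 and C8 are the other two ring atoms, and the double bond of the ring joins them, with C6 next to C7 and C8 next to C9. C6 bears a chlorine atom, so its three neighbours are C7, C8 and chlorine. C8 bears a cyclobutyl group, attached through one carbon of its four-membered ring, so its three neighbours are C6, C9 and that carbon. C7 and C9 carry hydrogen atoms and no substituent.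

One molecule stands on the left of the arrow and two on the right. S1 keeps both of its oxygen atoms and makes up the small product `O=S=O`. In the other product, `[CH2:7]=[C:6](Cl)[C:8](=[CH2:9])C1CCC1`, C7-C6 rises to a double bond, C8-C9 rises to a double bond, and C6-C8 drops to a single bond, which makes C7 and C9 methylene ends. The bond to chlorine and the bond to the cyclobutyl group are the same on both sides of the arrow.

B3LYP-D3(BJ)/def2-SVP, gas phase, for energies, geometries and harmonic frequencies alike; in this class one molecule passes through the saddle point, and both barriers count from the reactant at its lowest located minimum. Added here is the change in zero-point energy, the energy that a molecule's vibrations keep even at absolute zero. In electronic energy 20.8 kcal/mol, with zero-point energy 18.7 kcal/mol: this reaction's correction comes to -2.1 kcal/mol. Four in five of 488 counted reactions of the class show a correction from -2.2 kcal/mol to -1.7 kcal/mol, median -2.0 kcal/mol. What to try on a further reaction of the class: take off 2.0 kcal/mol, allow a margin of 0.3 kcal/mol; at least four cases in five stayed inside that. What the median correction gives here, 18.8 kcal/mol, misses the computed 18.7 kcal/mol by 0.1 kcal/mol: inside the margin.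

How often such an estimate holds was counted on some computed cases of the class; for further cases it may hold less often.

On the same geometries the more reliable ωB97M-V/def2-TZVP gives this step an electronic barrier of 36.0 kcal/mol.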